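`O=[N+]([O-])c1ccc([C:5]#[N+:3][CH2-:8])cc1.c1coc([C:6]#[CH:1])n1>>O=[N+]([O-])c1ccc([C:5]2=[N:3][CH2:8][C:6](c3ncco3)=[CH:1]2)cc1`

`O=[N+]([O-])c1ccc([C:5]#[N+:3][CH2-:8])cc1.FC(F)[C:6]#[CH:1]>>O=[N+]([O-])c1ccc([C:5]2=[N:3][CH2:8][C:6](C(F)F)=[CH:1]2)cc1`

The two reactions shown share their class: either one, taken from left to right as drawn, is a 1,3-dipolar cycloaddition of a nitrile ylide to an alkyne.

The single change between the two structures is one group on C6: an oxazol-2-yl group in the oxazol-2-yl member, a difluoromethyl group in the difluoromethyl member. On the left-hand side of each reaction stand two separate molecules. One is the nitrile ylide: C5 bears a para-nitrophenyl ring and is triply bonded to N3, which carries a formal positive charge and is joined to the methylene carbon C8, which carries a formal negative charge. The other is the alkyne, with hydrogen on C1, the varied group on C6, and a triple bond between C1 and C6. On the right-hand side of each reaction stands one molecule, holding a ring of five atoms: C5, N3, C8, C6 and C1. This side has two bonds that the left-hand side lacks, C5-C1 and C8-C6. No connection between two atoms is gone as drawn: the triple bonds C5-N3 and C1-C6 stand as double bonds on the right, and the formal charges on N3 and C8 are gone. The varied group is bonded to C6 on both sides, directly on an atom whose bonds change: on the left C6 is an alkyne carbon, on the right a ring carbon, doubly bonded to C1 and singly bonded to C8.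

One definition serves both members: right-hand side less left-hand side, taken between the separate, relaxed molecules of the two sides; the four numbers rest on the structures optimised at B3LYP-D3(BJ)/def2-SVP, on which the harmonic frequencies are computed at the same level; lower means more negative or less positive, and a lower member is named only where the two differ by more than 1.0 kcal/mol; what is compared throughout is the reaction energy at B3LYP-D3(BJ)/def2-SVP in the gas phase; the conditions behind a free energy are an ideal gas at 1 atm for each molecule, and 298.15 K; where two molecules become one, the free motion of two is traded for vibration in one, and the entropy so lost puts the reaction energy in free energy above the electronic one.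

The oxazol-2-yl member has a reaction energy of -100.7 kcal/mol in electronic energy, the difluoromethyl member one of -99.1 kcal/mol; the oxazol-2-yl member's reaction energy is the lower of the two, by 1.6 kcal/mol.

Taken in free energy, the reaction energy is -80.9 kcal/mol in the oxazol-2-yl member's case and -79.8 kcal/mol in the difluoromethyl member's: the oxazol-2-yl member is lower in reaction energy by 1.1 kcal/mol.

Subtracting the oxazol-2-yl member's reaction energy from the difluoromethyl member's gives the energy of a formal exchange: the difluoromethyl member's reaction forwards, the oxazol-2-yl member's backwards.

Between electronic energy and free energy the shifts in reaction energy are +19.8 kcal/mol for the oxazol-2-yl member, +19.3 kcal/mol for the difluoromethyl member; the difference between the two changes by 0.5 kcal/mol, from +1.6 kcal/mol to +1.1 kcal/mol.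

Within the class (175 counted pairs from 187 reactions), a reaction energy shifts by 19.3 kcal/mol in the median, a difference by 0.4 kcal/mol (sizes only); eight in ten differences change by 0.8 kcal/mol at most; ranking is possible in electronic energy for 99 pairs: in free energy the ranking comes out the same in 82, opposite in none, too close to call in 17; this pair was itself counted.

On a further pair from this class, take the difference in free energy to be its value in electronic energy: within 0.8 kcal/mol of that value eight times out of ten; the lower member stays the lower in 82 of 99 pairs that can be ranked; the 0.4 kcal/mol of a difference compares with 19.3 kcal/mol for a reaction energy on its own: at least double; the 0.8 kcal/mol reflects how the differences scatter, not how accurate the harmonic treatment is.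

Held against that rule, this pair's difference changes by 0.5 kcal/mol, within the rule's 0.8 kcal/mol; the oxazol-2-yl member stays the lower member, in electronic energy and in free energy.

How often such an estimate holds was counted on some computed cases of the class; for further cases it may hold less often.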